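Study notes, one group changed. As drawn, the hydrogen member is `[CH2:1]=[N+:3]=[N-:8].FC(F)[C:6]#[CH:2]>>FC(F)[C:6]1=[CH:2][CH2:1][N:3]=[N:8]1`. The difluoromethyl group sits on C6, C2 carries one hydrogen, and C1 carries two hydrogens. The acetyl member starts from `CC(=O)[CH:1]=[N+:3]=[N-:8]` and has the same alkyne: one hydrogen on C1 is replaced by an acetyl group, and nothing else is touched. The change therefore sits directly on a reacting atom. C1-C2 forms and N8-C6 forms in the same step, C1-N3 drops to a single bond, and C2-C6 drops from a triple to a double bond. The ring that closes has five atoms, C1, C2, C6, N8 and N3, drawn for the acetyl member as `CC(=O)[C@@H]1C=C(C(F)F)N=N1`.

The forecaster reasoned that the two fluorines would pull density out of the triple bond. To the forecaster the decisive interaction would be the filled orbital of the dipole donating into the empty orbital of the alkyne. An acetyl group on C1 should lower that filled orbital and weaken its match with the alkyne. The forecaster argued that the carbonyl would also stabilize the reactant by delocalizing the negative character of C1. That stabilization should be partly lost as C1 becomes tetrahedral at the transition state. The forecaster expected the hydrogen member to have the lower barrier, and it guessed a definite figure for the gap.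

Unless the sentence names something else, read every energy as electronic energy at ωB97M-V/def2-TZVP on geometries from B3LYP-D3(BJ)/def2-SVP in the gas phase and every barrier as measured from the separated molecules. The blind forecast that the hydrogen member would have the lower barrier holds: the barrier in electronic energy above the separated molecules at ωB97M-V/def2-TZVP//B3LYP-D3(BJ)/def2-SVP in the gas phase for the acetyl member, 15.1 kcal/mol, is higher than that for the hydrogen member, 12.8 kcal/mol. As for the size, the blind forecast of 4.0 kcal/mol for the gap by which the hydrogen member would lie below the other, both barriers taken in electronic energy above the separated molecules at ωB97M-V/def2-TZVP//B3LYP-D3(BJ)/def2-SVP in the gas phase, came out 1.7 kcal/mol too large, which counts as a hit. In the calculation, the barrier in electronic energy above the separated molecules at ωB97M-V/def2-TZVP//B3LYP-D3(BJ)/def2-SVP in the gas phase of the acetyl member lies 2.3 kcal/mol above that of the hydrogen member.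

Start at C1, where the group was changed: how long is C1-C2 at each saddle point? C1-C2 at the transition state of the hydrogen member, 2.22 Å, is longer than that bond at the transition state of the acetyl member, 2.18 Å. At the N8 end, N8-C6 at the transition state of the hydrogen member, 2.40 Å, is longer than that bond at the transition state of the acetyl member, 2.29 Å.

For progress along the path, the bond orders are of Wiberg's kind, in the IAO basis, at B3LYP-D3(BJ)/def2-SVP. The mean share of their change in bond order that the two forming bonds have made at the transition state of the hydrogen member, 25%, and that at the transition state of the acetyl member, 28%, are about the same. The transition state is early in both members. On how evenly the two bonds change, the synchronicity at the transition state of the hydrogen member, 0.77, is smaller than that at the transition state of the acetyl member, 0.85.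

At the product end of the step, the reaction energy in electronic energy between the separate, relaxed molecules of the two sides at ωB97M-V/def2-TZVP//B3LYP-D3(BJ)/def2-SVP in the gas phase for the hydrogen member, -60.7 kcal/mol, is lower than that for the acetyl member, -52.1 kcal/mol. Back at the two barriers, the barrier in electronic energy above the separated molecules at B3LYP-D3(BJ)/def2-SVP in the gas phase for the hydrogen member, 9.6 kcal/mol, is lower than that for the acetyl member, 11.8 kcal/mol.

Does the N8-C6 distance at the transition state go along with the barrier here?

In this pair the lower barrier in electronic energy above the separated molecules at ωB97M-V/def2-TZVP//B3LYP-D3(BJ)/def2-SVP in the gas phase goes with the longer N8-C6 distance at the transition state.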